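At the reactant end of the path, before any bond has started to change, the two molecules stand as drawn: `C/[N+:2]([CH2-:3])=[CH:1]/C#N.C[Se][CH:4]=[CH2:9]>>C[Se][C@H:4]1[CH2:3][N:2](C)[C@@H:1](C#N)[CH2:9]1`. The step drawn here, read from left to right, is a 1,3-dipolar cycloaddition of an azomethine ylide to an alkene.

The first molecule is the ylide, a chain of three atoms: C1, N2 and C3. Its central atom N2 carries the formal positive charge and a methyl group. C3 is a methylene end with the formal negative charge, joined to N2 by a single bond. C1 is a methine carbon, joined to N2 by a double bond, and it bears one hydrogen and the cyano group. The second molecule is methyl vinyl selenide. Its two alkene carbons are C4 and C9, joined by a double bond. C4 bears one hydrogen and a methylselanyl group, attached through selenium. C9 is an unsubstituted methylene end with two hydrogens.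

Each molecule thus brings one substituted end and one unsubstituted end to the reaction. The drawn product pairs them crosswise: C1, with its cyano group, joins the methylene end C9, and the methylene end C3 joins C4, with its selenium group. Two bonds form, C1-C9 and C3-C4, and both are carbon-carbon single bonds. The alkene bond C9-C4 drops to a single bond, and so does the ylide's double bond C1-N2. Each new bond links a carbon of the ylide to a carbon of the alkene, so a ring closes with three atoms from one molecule and two from the other.

The product is a neutral pyrrolidine, a saturated five-membered ring of four carbons and one nitrogen. Going round it, the sequence runs N2, C1, C9, C4, C3 and back to N2. The formal charges of the ylide are gone, and N2 remains bonded to both C1 and C3. The methyl group stays on N2, the cyano group on C1 and the methylselanyl group on C4. C9 now stands between the two substituted ring carbons, and C3 stands between C4 and N2. C1 and C4 are stereocentres in the product, each keeping one hydrogen and each drawn with a defined configuration. The transition state that joins these two ends has the exo shape.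

A bond's progress is the share made of its change in Wiberg bond order from end to end of the path; the energies, electronic, in the gas phase, at B3LYP-D3(BJ)/def2-SVP, count from the complex of the two partners. 8.4 kcal/mol is the barrier, -44.1 kcal/mol the reaction energy. At the saddle point C1-C9 measures 2.42 Å (bond order 0.28) and C3-C4 measures 2.29 Å (bond order 0.34). 31%: so far, on the mean, the two forming bonds have come at the saddle point; over 258 steps of the class, computed alike, the median is 27%, and the middle eight tenths run from 20% to 30%: this step lies at the upper edge of that span, within a point of its end. Cut in two at their median reaction energy, -43.0 kcal/mol, these steps stand so: the more downhill half has its saddle points at a median of 26%, the other half at 27%: within a point of each other: in this class the two halves do not part; this step is of the more downhill half. Three classes, computed alike and ordered by their median reaction energies, each with that median and, behind it, the median of how far the bonds have come at its saddle points: this step's own class, 258 steps: -43.0 kcal/mol, 27%; 45 steps of the kind a 1,3-dipolar cycloaddition of an azimine to an alkene: -26.9 kcal/mol, 39%; 73 steps of the kind a 1,5-shift of an acyl group between the two oxygens of an enol ester of a 1,3-dicarbonyl compound: +0.3 kcal/mol, 50%. A next step of this step's class has 7 points to allow for around the class's median: eight of ten or more of its steps keep within that. B3LYP-D3(BJ)/def2-SVP puts this step's reaction energy too high: on the same geometries ωB97M-V/def2-TZVP gives -53.4 kcal/mol. At ωB97M-V/def2-TZVP the median reaction energy for this step's class would be about -52 kcal/mol in place of -43.0 kcal/mol.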